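`C/[N:1]=[CH:6]/[O:3][CH:4]=O>>C[N:1]([CH:6]=[O:3])[CH:4]=O`

`COc1cccc([C:4](=O)[O:3]/[CH:6]=[N:1]/C)c1>>COc1cccc([C:4](=O)[N:1](C)[CH:6]=[O:3])c1`

The two reactions shown share their class: either one, taken from left to right as drawn, is a Mumm rearrangement.

Same in both: the four atoms N1, C6, O3 and C4, and what happens to their bonds. Left-hand side, for the hydrogen member and the 3-methoxyphenyl member alike: one molecule with the chain N1, C6, O3, C4. N1 carries a methyl and is doubly bonded to C6, C6 carries a hydrogen, O3 links C6 to C4, and C4 has its carbonyl oxygen. Right-hand side of each: again one molecule, with N1 bonded to the methyl, to C6 and to C4.

Bond changes, told once. The new bond is N1-C4, and O3-C4 is lost. C6-O3 rises to a double bond, and C6-N1 drops to a single bond. Read off the product, C6 and O3 are now a formyl group on N1, and C4 with its carbonyl oxygen is the other acyl group on N1.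

The one changed group stands on C4: a hydrogen in the hydrogen member, a 3-methoxyphenyl ring in the 3-methoxyphenyl member. C4 is itself an atom whose bonds change, on both sides. Across C4, the group's neighbour is O3 on the left-hand side and N1 on the right-hand side. The ring's methoxy group stands further off, meta to the ring carbon bonded to C4.

The four numbers rest on the structures optimised at B3LYP-D3(BJ)/def2-SVP, on which the harmonic frequencies are computed at the same level; what is compared throughout is the reaction energy at B3LYP-D3(BJ)/def2-SVP in the gas phase; lower means more negative or less positive, and a lower member is named only where the two differ by more than 1.0 kcal/mol; both reaction energies are defined alike: the difference between the reactant and the product, each at its lowest located minimum, with the left-hand side subtracted; free energy is meant at 298.15 K, with each molecule as an ideal gas at 1 atm.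

For the reaction energy in electronic energy the calculation returns -23.0 kcal/mol for the hydrogen member and -19.7 kcal/mol for the 3-methoxyphenyl member; the difference comes to 3.3 kcal/mol, and the lower value belongs to the hydrogen member.

Taken in free energy, the reaction energy is -22.0 kcal/mol in the hydrogen member's case and -18.1 kcal/mol in the 3-methoxyphenyl member's, so that the hydrogen member lies 3.9 kcal/mol lower.

Subtracting the hydrogen member's reaction energy from the 3-methoxyphenyl member's gives the energy of a formal exchange: the 3-methoxyphenyl member's reaction forwards, the hydrogen member's backwards.

The hydrogen member's reaction energy shifts by +1.0 kcal/mol between electronic energy and free energy; the 3-methoxyphenyl member's shifts by +1.6 kcal/mol; that takes the difference from +3.3 kcal/mol to +3.9 kcal/mol: a change of 0.6 kcal/mol.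

From 109 reactions of this class 136 pairs were formed and counted: the median shift of a reaction energy is 1.6 kcal/mol in size, the median change of a difference 0.6 kcal/mol; eight in ten differences change by 1.0 kcal/mol or less; a lower member can be named in electronic energy in 96 pairs: in free energy the same member is lower in 91, the other in none, and the call is too close in 5; this pair was itself counted.

If a further pair from the class is to be judged, take the difference in free energy to be its value in electronic energy: within 1.0 kcal/mol of that value eight times out of ten; of the 96 ranked pairs the ranking survives in 91; for a single reaction energy the median shift is 1.6 kcal/mol, two times the difference's 0.6 kcal/mol or more; the counts compare one setting with the other and give no verdict on the harmonic treatment.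

This pair's own difference changes by 0.6 kcal/mol between the two settings, within the rule's 1.0 kcal/mol; and the hydrogen member keeps the lower reaction energy from electronic energy to free energy.

How often such an estimate holds was counted on some computed cases of the class; for further cases it may hold less often.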